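Notes to self on this step, structures first. In `[CH:7]#[N+:8][CH2-:9]` the chain is three heavy atoms long: C7, N8, C9. C7 carries one hydrogen and nothing else besides its triple bond to N8. N8 has the formal plus charge and no hydrogen. C9 is a methylene end with the formal minus charge, joined to N8 by a single bond. Both ends of the chain are carbons, C7 with one hydrogen and C9 with two.

In `C[C@@H](Br)[CH:2]=[O:1]` the reacting pair is the carbonyl group, C2 double-bonded to O1. C2 carries one hydrogen, and its other neighbour is a stereocentre that holds a bromine atom, a methyl group and a hydrogen. That stereocentre sits next to C2 and takes part in no drawn bond change. O1 has no other neighbour.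

The whole step as drawn: `[CH:7]#[N+:8][CH2-:9].C[C@@H](Br)[CH:2]=[O:1]>>C[C@@H](Br)[C@@H:2]1[CH:7]=[N:8][CH2:9][O:1]1`. As drawn, from left to right, this step is a 1,3-dipolar cycloaddition of a nitrile ylide to a carbonyl group.

Reading the labels across the arrow, C7 ends up on C2 and C9 ends up on O1. Two bonds form, C7-C2 and C9-O1. C2-O1 drops to a single bond. The product `C[C@@H](Br)[C@@H:2]1[CH:7]=[N:8][CH2:9][O:1]1` holds a five-membered ring. Going round it: C2, C7, N8, C9, O1, and back to C2. C7 and N8 are joined by a double bond there, and C9 is a methylene between N8 and O1. C2 is drawn as a new stereocentre.

Now the path. Unless something else is named, an energy here is an electronic energy at B3LYP-D3(BJ)/def2-SVP in the gas phase, and a barrier is counted from the complex of the two partners. The bond orders are of Wiberg's kind, in the IAO basis. The pairs to watch are C7 with C2 and C9 with O1. In the calculation, 25% into the stretch of the path in which the bonds change, the electronic energy at B3LYP-D3(BJ)/def2-SVP in the gas phase stands at 2.1 kcal/mol above the complex of the two partners; C7-C2 is 2.15 Å long (bond order 0.33), C9-O1 is 2.59 Å long (0.12).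

Where does the transition state lie? The transition state lies at 30% of the stretch of the path in which the bonds change. The climb comes out as a barrier of 2.2 kcal/mol in electronic energy above the complex of the two partners at B3LYP-D3(BJ)/def2-SVP in the gas phase. Beside it stands a barrier of 2.9 kcal/mol in electronic energy above the complex of the two partners at ωB97M-V/def2-TZVP//B3LYP-D3(BJ)/def2-SVP in the gas phase.

Which of the two new bonds has come further at the transition state? At the transition state, C7-C2 is further along than C9-O1. And how far have the bond changes come there? Judged by how far the bond changes have come at the transition state, 23% on average (under 40% early, over 60% late), the transition state is early; the per cent of the stretch says where it lies on the way, which is another measure.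

Do the two new bonds change together or one after the other? Along the path C7-C2 changes before C9-O1. The path runs in one stage. C7-C2 reaches half of its change at 40% of the stretch of the path in which the bonds change, and C9-O1 reaches half of its change at 64% of that stretch.

Next look: C7-C2 and C9-O1 again, with the energy beside them. On the computed path, 52% into the stretch of the path in which the bonds change, the electronic energy at B3LYP-D3(BJ)/def2-SVP in the gas phase stands at 3.9 kcal/mol below the complex of the two partners; C7-C2 is 1.75 Å long (bond order 0.73), C9-O1 is 2.37 Å long (0.34). By the calculation, the point at 52% of that stretch is not the path's end: its energy stands 48.0 kcal/mol above the minimum at the product end of the path. The computed step has a reaction energy in electronic energy between the minima at the two ends of the path at B3LYP-D3(BJ)/def2-SVP in the gas phase that comes to -51.9 kcal/mol.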